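Which bonds have to be made and broken in `COC[CH2:4][OH:6].CC(C)[N:3]=[CH2:8]>>COC[CH:4]=[O:6].CC(C)[NH:3][CH3:8]`? H4-C4 breaks, O6-H6 breaks, H4-C8 forms and H6-N3 forms. The step drawn here, read from left to right, is an uncatalysed transfer of two hydrogens from an alcohol to an imine. Now take the two molecules in turn, and ask yourself what sits at the reacting atoms. In the alcohol, `COC[CH2:4][OH:6]`, C4 bears O6, H4, a further hydrogen and a methoxymethyl group, and O6 bears H6. In the imine, `[CH2:8]=[N:3]C(C)C`, C8 is a methylene end with two hydrogens, joined to N3 by a double bond, and N3 bears an isopropyl group. What is new when you reach the products? C4-O6 rises to a double bond: `COC[CH:4]=[O:6]` is an aldehyde, with one hydrogen on C4. C8-N3 drops to a single bond: `[CH3:8][NH:3]C(C)C` is a secondary amine, in which N3 now bears the former H6 and C8 is a methyl group holding the former H4. Gas phase, electronic energies, barriers from the separated molecules; the geometries come from B3LYP-D3(BJ)/def2-SVP. Between M06-2X/def2-TZVP and ωB97M-V/def2-TZVP this step's barrier moves by +0.1 kcal/mol: from 29.8 kcal/mol to 29.9 kcal/mol. In its class the 188 steps computed alike have a median move of -0.1 kcal/mol; between -0.7 kcal/mol and +0.3 kcal/mol fall eight of ten moves: this step lies inside that span. A small median move, -0.1 kcal/mol: the allowance is what to mind; for a next step of this class computed alike, add the class's median to its barrier at M06-2X/def2-TZVP and allow 0.6 kcal/mol either way for the barrier at ωB97M-V/def2-TZVP: in eight of ten cases or more a counted step stayed within the allowance. By themselves this step's two barriers differ by 0.1 kcal/mol; the sum with the median, 29.7 kcal/mol, is 0.2 kcal/mol off, within the allowance; for this one step adding the median widens the miss. None of the 188 steps counted is this step.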